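What has to happen to the bonds of `C/[CH:9]=[N:2]\[C:6](=O)/[C:5](C)=[N:1]\[H]`? C9-H1 forms, while N1-H1 breaks and C6-C5 breaks. That is one new bond and two broken ones, and the molecule comes apart into `C[C:5]#[N:1]` and `C[CH2:9][N:2]=[C:6]=O`. The drawn structures also show what becomes of the neighbours. C5-N1, drawn double in the reactant, is drawn triple in the nitrile. C6-N2 rises to a double bond. C9-N2 drops to a single bond. H1 leaves the imine nitrogen N1 and ends on C9, the carbon at the other end of the chain. At the saddle point the reacting atoms form a ring of six atoms: H1, N1, C5, C6, N2 and C9.

So much can be read from the structures alone. What cannot be read from them is the height of the saddle point, and a height means nothing until its conventions are fixed. From which point is it counted, in which kind of energy, and with which method were the geometries found? For everything below, barriers are counted from the minimum at the reactant end of the path; unless something else is named they are given in electronic energy, in the gas phase, at B3LYP-D3(BJ)/def2-SVP.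

How high is the climb with the method that found the geometries? The answer is a barrier in electronic energy above the minimum at the reactant end of the path at B3LYP-D3(BJ)/def2-SVP in the gas phase that comes to 32.8 kcal/mol. And where does the path end? The fragments arrive with a reaction energy in electronic energy between the minima at the two ends of the path at B3LYP-D3(BJ)/def2-SVP in the gas phase that comes to -11.2 kcal/mol.

A sceptic then asks how firmly such a number stands. What does another method make of the same structures? Taking the next one, going from B3LYP-D3(BJ)/def2-SVP to M06-2X/def2-TZVP//B3LYP-D3(BJ)/def2-SVP, in electronic energy in the gas phase, raises the barrier, counted from the minimum at the reactant end of the path, by 5.4 kcal/mol. The step then has a barrier in electronic energy above the minimum at the reactant end of the path at M06-2X/def2-TZVP//B3LYP-D3(BJ)/def2-SVP in the gas phase that comes to 38.2 kcal/mol. For the two ends of the path it yields a reaction energy in electronic energy between the minima at the two ends of the path at M06-2X/def2-TZVP//B3LYP-D3(BJ)/def2-SVP in the gas phase that comes to -14.9 kcal/mol.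

One more method remains to be asked. Here going from B3LYP-D3(BJ)/def2-SVP to ωB97M-V/def2-TZVP//B3LYP-D3(BJ)/def2-SVP, in electronic energy in the gas phase, raises the barrier, counted from the minimum at the reactant end of the path, by 8.6 kcal/mol. The height is then a barrier in electronic energy above the minimum at the reactant end of the path at ωB97M-V/def2-TZVP//B3LYP-D3(BJ)/def2-SVP in the gas phase that comes to 41.4 kcal/mol. What of the energy released to the products? The computed answer is a reaction energy in electronic energy between the minima at the two ends of the path at ωB97M-V/def2-TZVP//B3LYP-D3(BJ)/def2-SVP in the gas phase that comes to -11.8 kcal/mol.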